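Take the step as drawn and read it with me: `CC(C)[C:6](/[CH:5]=[CH:8]\[CH:4]=[CH2:1])=[O:3]>>CC(C)[C:6]1=[CH:5][CH:8]=[CH:4][CH2:1][O:3]1`. What sits at the atoms that join? C1 is a bare methylene end on C4, and O3 is the carbonyl oxygen on C6, a carbon that also carries an isopropyl group. The step drawn here, read from left to right, is a 6 pi electrocyclic ring closure. On the left you have an open-chain ketone: its four-carbon chain C5, C8, C4, C1 holds two carbon-carbon double bonds, with C6 and C4 drawn cis across C5-C8, and C5, C8 and C4 each carry one hydrogen. On the right you have a six-membered ring with one oxygen in it. What is new? C1-O3 forms, and that is the one new bond. What is gone? No bond breaks outright, but three double bonds are lost: C1-C4 drops to a single bond, C8-C5 drops to a single bond, and C6-O3 drops to a single bond. Two new double bonds take their place: C5-C6 rises to a double bond, and C4-C8 rises to a double bond. By reaction energy is meant the difference between the reactant and the product, each at its lowest located minimum; one set of geometries, optimised at B3LYP-D3(BJ)/def2-SVP, serves both levels; electronic energies in the gas phase are used throughout. This step's reaction energy is 0.2 kcal/mol at B3LYP-D3(BJ)/def2-SVP and 2.4 kcal/mol at B3LYP-D3(BJ)/def2-TZVP, a shift of +2.2 kcal/mol. For this class (178 counted steps), the median shift is +2.9 kcal/mol and eight of ten fall between +2.0 kcal/mol and +3.5 kcal/mol; this step, one of those counted, lies inside that span. With a further step of this class in hand, its reaction energy at B3LYP-D3(BJ)/def2-SVP plus 2.9 kcal/mol stands for the one at B3LYP-D3(BJ)/def2-TZVP, usually to within 0.9 kcal/mol, as far as that span reaches from the median; the margin tells how well the one level can stand in for the other in this class, not how accurate either is. For this step the rule yields 0.2 kcal/mol plus 2.9 kcal/mol, that is 3.1 kcal/mol, where B3LYP-D3(BJ)/def2-TZVP gives 2.4 kcal/mol, 0.7 kcal/mol away, inside the margin.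

How often such an estimate holds was counted on some computed cases of the class; for further cases it may hold less often.

This step's reaction energy is better taken from ωB97M-V/def2-TZVP, which on the same geometries gives -2.0 kcal/mol. In electronic energy the step is therefore downhill, not uphill.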